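`C[C:2]1=[CH:4][CH:9]=[CH:7]C1.C[CH:3]=[O:6]>>C[C@@:2]12C[C@@H:7]([CH:9]=[CH:4]1)[C@@H:3](C)[O:6]2`

`CO[C:2]1=[CH:4][CH:9]=[CH:7]C1.C[CH:3]=[O:6]>>CO[C@@:2]12C[C@@H:7]([CH:9]=[CH:4]1)[C@@H:3](C)[O:6]2`

Each of the two reactions drawn here, read from left to right, is a hetero-Diels-Alder reaction of a diene with a heterodienophile.

The single change between the two drawings is the group on C2: the methyl member carries a methyl group there, and the methoxy member a methoxy group, joined to C2 through its oxygen. Everything else is shared. Each diene is a cyclopentadiene, a five-membered carbon ring with double bonds C4-C2 and C7-C9 and one saturated ring carbon linking C2 and C7. The partner in both members is acetaldehyde, with its carbonyl between C3 and O6 and a methyl group on C3. Two bonds form: C7-C3 and C2-O6. No bond breaks outright. C3-O6 drops to a single bond, as do C4-C2 and C7-C9, while C9-C4 rises to a double bond. The changed group sits directly on C2, an atom that gains a bond, the new one to O6. Each product is a bridged bicycle: a six-membered ring of C2, C4, C9, C7, C3 and O6, spanned by the saturated carbon between C2 and C7. In the product, C2 holds the changed group, O6, C4 and that bridging carbon, and C3 keeps its methyl group.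

Every barrier below is an electronic energy in the gas phase; the energies at both levels rest on the geometries optimised at B3LYP-D3(BJ)/def2-SVP; the two barriers have the same kind of zero: the separated molecules; two barriers that lie 1.0 kcal/mol or less apart count as too close to call.

The methyl member comes to a barrier of 15.0 kcal/mol at B3LYP-D3(BJ)/def2-SVP, the methoxy member to one of 12.1 kcal/mol, a gap of 2.9 kcal/mol with the methoxy member as the lower.

For the methyl member the barrier at ωB97M-V/def2-TZVP is 18.3 kcal/mol, for the methoxy member it is 15.3 kcal/mol: the two lie 3.0 kcal/mol apart, and the methoxy member has the lower barrier.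

Set against B3LYP-D3(BJ)/def2-SVP, ωB97M-V/def2-TZVP moves the methyl member's barrier by +3.3 kcal/mol and the methoxy member's by +3.2 kcal/mol; the methoxy member's barrier less the methyl member's makes a gap of -2.9 kcal/mol before the change and of -3.0 kcal/mol after, a move of 0.1 kcal/mol.

Among 509 counted pairs that 516 reactions of the class form, barriers move by 5.1 kcal/mol in the median, gaps by 0.5 kcal/mol, each taken without its sign; in eight of ten pairs the gap moves by 0.9 kcal/mol at most; among the 357 pairs with a called gap at B3LYP-D3(BJ)/def2-SVP the order is the same at ωB97M-V/def2-TZVP for 331, the other way round for 1 and too close to call for 25; this pair is among those counted.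

Turning to a further pair of the class, what the gap is at B3LYP-D3(BJ)/def2-SVP serves as the estimate at ωB97M-V/def2-TZVP, and eight of ten stay within 0.9 kcal/mol of that; the barriers themselves move at least twice as far: 5.1 kcal/mol in the median against 0.5 kcal/mol; these numbers leave aside how near either level comes to the truth.

With 0.1 kcal/mol, the move of this pair's gap lies within the allowance of 0.9 kcal/mol; and the order stands: the lower barrier is the methoxy member's at B3LYP-D3(BJ)/def2-SVP and at ωB97M-V/def2-TZVP.

How often such an estimate holds was counted on some computed cases of the class; for further cases it may hold less often.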